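`c1c[c:7]([CH3:4])[c:10](-[c:9]2[c:1](ccc(NCc3cncn3C)[cH:2]2)[C:8]#N)[cH:6]c1`

Dear colleague, the groups to watch sit on either side of the bond C10-C9, which ties together the two benzene rings of this molecule: `c1c[c:7]([CH3:4])[c:10](-[c:9]2[c:1](ccc(NCc3cncn3C)[cH:2]2)[C:8]#N)[cH:6]c1`. Next to the axis, C6 bears a hydrogen, C7 bears a methyl group, C2 bears a hydrogen and C1 bears a cyano group. H6 is the hydrogen on C6, H2 is the hydrogen on C2, and H4 belongs to the methyl group on C7, while C8 is the carbon of the cyano group. The ring holding C1 also carries, beside C2, an amino link that runs through a methylene to a methyl-bearing imidazole. Picture the cyano ring held still while the methyl ring spins about C10-C9. The step is the passage of two linked aromatic rings through one plane. The drawing leaves several things open. How far apart do the ring planes start and finish, and do they meet at the top? Which atoms come nearest on each edge? Does the bond C10-C9 or the angle at C10 give way? What does the passage cost, and does either end lie below the other? Both energies and geometries come from a neural network potential, OrbMol v2. Take the three points in turn, beginning with the rings themselves. The angle between the two ring planes reads 0° at the top, against about 65° at the outset and about 60° at the finish. In the flat form C7 lines up with C2, and C6 with C1. The torsion C7-C10-C9-C1 is 180° at the top. Now look along each edge of the passing rings. On the edge where C7 faces C2, the closest contact at the top is H4···H2 at 1.89 Å. At the top, where C6 meets C1, H6···C8 is down to 2.04 Å. The frame around the moving bond comes next. C10-C9 passes from 1.49 Å at the outset to 1.51 Å at the top and to 1.49 Å at the finish. The angle C6-C10-C9 is 119° at the outset, 118° at the top and 119° at the finish. The potential approximates ωB97M-V with def2-TZVPD. That leaves the energies of the same three points. Gas-phase electronic energy is meant, counted from the first minimum. The passage costs a barrier of 13.5 kcal/mol. One starting conformer lies behind the barrier. End minus start is 0.0 kcal/mol, too little to call one the lower. A second flat form, C7 beside C1, was left out.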